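`O=[C:9]=[C:7](Cl)Cl.CC[C:2]#[C:8]C(=O)N(C)C`

Which bonds among C2, C7, C8 and C9 have to be made and broken in `O=[C:9]=[C:7](Cl)Cl.CC[C:2]#[C:8]C(=O)N(C)C>>CC[C:2]1=[C:8](C(=O)N(C)C)[C:9](=O)[C:7]1(Cl)Cl`? As drawn, from left to right, this step is a [2+2] cycloaddition of a ketene with an alkyne to a cyclobutenone. C7-C2 forms and C9-C8 forms. C7-C9 drops to a single bond from the double bond drawn in the ketene. C8-C2 is drawn triple in the alkyne and double in the product. Nothing breaks outright.

What sits at the reacting atoms? In the ketene `O=[C:9]=[C:7](Cl)Cl`, C9 is the central carbon, doubly bonded to oxygen and to C7, and C7 bears two chlorine atoms. In the alkyne `CC[C:2]#[C:8]C(=O)N(C)C`, C2 bears an ethyl group and C8 bears the dimethylamide group, attached through its carbonyl carbon.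

What is new in the product `CC[C:2]1=[C:8](C(=O)N(C)C)[C:9](=O)[C:7]1(Cl)Cl`? It has a four-membered ring of carbon atoms. C9 is a ring carbonyl carbon between C8 and C7, and C7 is a ring carbon bearing both chlorine atoms next to C2.

Both barriers are electronic energies in the gas phase, counted from the separated molecules, on geometries from B3LYP-D3(BJ)/def2-SVP. From B3LYP/def2-SVP to B3LYP-D3(BJ)/def2-SVP this step's barrier goes from 16.3 kcal/mol to 6.7 kcal/mol: by -9.6 kcal/mol. The median move among 102 steps of its class computed alike is -6.8 kcal/mol; eight of ten of those steps lie between -9.3 kcal/mol and -4.7 kcal/mol: this step lies under the lower end of that span. What carries over to a next step computed alike is the barrier at B3LYP/def2-SVP plus the class's median, with an allowance of 2.5 kcal/mol, as an estimate of the barrier at B3LYP-D3(BJ)/def2-SVP: of the steps counted, eight of ten or more bear that out. This step's own barriers, 16.3 kcal/mol at B3LYP/def2-SVP and 6.7 kcal/mol at B3LYP-D3(BJ)/def2-SVP, differ by 9.6 kcal/mol; the sum with the median, 9.5 kcal/mol, is 2.8 kcal/mol off, outside the allowance. This step is not among the 102 steps counted.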